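How high is the barrier of the step `CO/[CH:7]=[CH:5]/[CH:6]=[CH:8]/C.O=C1OC[CH:2]=[CH:1]1>>CO[C@@H:7]1[CH:5]=[CH:6][C@H:8](C)[C@@H:1]2C(=O)OC[C@H:2]12` at each level of theory applied to its structures, and how far does each number lie from the one at the level of the geometry?

The ring of atoms in which the bonds change, at the saddle point, holds six atoms: C7, C5, C6 and C8 of the diene `C/C=C/C=C/OC`, and C1 and C2 of `O=C1C=CCO1`. As drawn, from left to right, this step is a Diels-Alder reaction.

The drawing shows what has to happen. C8-C1 forms and C7-C2 forms, so a new six-membered carbon ring appears, fused to the five-membered ring of the second molecule. C6-C5 rises to a double bond. C8-C6 drops to a single bond, C5-C7 drops to a single bond, and C1-C2 drops to a single bond as well. C7 carries the methoxy group and C8 the methyl group. C1 stands next to the carbonyl carbon of the five-membered ring, and C2 next to its methylene carbon. The transition state is endo.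

The saddle point and the minima on both sides were optimised at B3LYP-D3(BJ)/def2-SVP in the gas phase. Every other level below is a single point on those structures. How high is the saddle point above the separated molecules? What reaction energy goes with it? And what shift does each of the other levels bring for the barrier?

What follows is electronic energy at B3LYP-D3(BJ)/def2-SVP in the gas phase, with each barrier counted from the separated molecules, wherever nothing else is named.

Start at the level of the geometry itself. The calculation yields a barrier of 12.8 kcal/mol above the separated molecules, in electronic energy at B3LYP-D3(BJ)/def2-SVP in the gas phase. Between the two sides of the step stands a -33.7 kcal/mol reaction energy between the separate, relaxed molecules of the two sides, in electronic energy at B3LYP-D3(BJ)/def2-SVP in the gas phase.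

What does a change of basis set alone give, to B3LYP-D3(BJ)/def2-TZVP? The saddle point now comes out with a barrier of 17.8 kcal/mol above the separated molecules, in electronic energy at B3LYP-D3(BJ)/def2-TZVP//B3LYP-D3(BJ)/def2-SVP in the gas phase. The two sides are separated by a -25.0 kcal/mol reaction energy between the separate, relaxed molecules of the two sides, in electronic energy at B3LYP-D3(BJ)/def2-TZVP//B3LYP-D3(BJ)/def2-SVP in the gas phase. In electronic energy in the gas phase, the change from B3LYP-D3(BJ)/def2-SVP to B3LYP-D3(BJ)/def2-TZVP//B3LYP-D3(BJ)/def2-SVP raises the barrier, counted from the separated molecules, by 5.0 kcal/mol.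

What of B3LYP/6-31G(d)? This single point has a barrier of 25.2 kcal/mol above the separated molecules, in electronic energy at B3LYP/6-31G(d)//B3LYP-D3(BJ)/def2-SVP in the gas phase. For the two sides it has a -22.0 kcal/mol reaction energy between the separate, relaxed molecules of the two sides, in electronic energy at B3LYP/6-31G(d)//B3LYP-D3(BJ)/def2-SVP in the gas phase. In electronic energy in the gas phase, the change from B3LYP-D3(BJ)/def2-SVP to B3LYP/6-31G(d)//B3LYP-D3(BJ)/def2-SVP raises the barrier, counted from the separated molecules, by 12.4 kcal/mol.

Now comes another functional, with the basis set of the first single point. The computed saddle point carries a barrier of 15.6 kcal/mol above the separated molecules, in electronic energy at PBE0-D3(BJ)/def2-TZVP//B3LYP-D3(BJ)/def2-SVP in the gas phase. The step as a whole carries a -34.8 kcal/mol reaction energy between the separate, relaxed molecules of the two sides, in electronic energy at PBE0-D3(BJ)/def2-TZVP//B3LYP-D3(BJ)/def2-SVP in the gas phase. In electronic energy in the gas phase, the change from B3LYP-D3(BJ)/def2-SVP to PBE0-D3(BJ)/def2-TZVP//B3LYP-D3(BJ)/def2-SVP raises the barrier, counted from the separated molecules, by 2.8 kcal/mol.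

Two levels remain, and they share a third functional. The first of them keeps the basis set of the geometry. Its single point stands at a barrier of 16.8 kcal/mol above the separated molecules, in electronic energy at ωB97X-D/def2-SVP//B3LYP-D3(BJ)/def2-SVP in the gas phase. The two sides lie apart by a -41.4 kcal/mol reaction energy between the separate, relaxed molecules of the two sides, in electronic energy at ωB97X-D/def2-SVP//B3LYP-D3(BJ)/def2-SVP in the gas phase. In electronic energy in the gas phase, the change from B3LYP-D3(BJ)/def2-SVP to ωB97X-D/def2-SVP//B3LYP-D3(BJ)/def2-SVP raises the barrier, counted from the separated molecules, by 4.0 kcal/mol.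

The last one keeps that functional and changes the basis set. Here the saddle point has a barrier of 19.5 kcal/mol above the separated molecules, in electronic energy at ωB97X-D/6-311+G(d,p)//B3LYP-D3(BJ)/def2-SVP in the gas phase. The step comes with a -36.0 kcal/mol reaction energy between the separate, relaxed molecules of the two sides, in electronic energy at ωB97X-D/6-311+G(d,p)//B3LYP-D3(BJ)/def2-SVP in the gas phase. In electronic energy in the gas phase, the change from B3LYP-D3(BJ)/def2-SVP to ωB97X-D/6-311+G(d,p)//B3LYP-D3(BJ)/def2-SVP raises the barrier, counted from the separated molecules, by 6.7 kcal/mol.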